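How high is the barrier of the radical step drawn below, and where does the step finish?

As drawn, the step is `N(S(c1ccc(c([c:2]1)N(C[CH:7]=[CH2:4])C(c1[nH]c(c2C(CCCCc21)=O)C)=O)OC)(=O)=O)(CC)CC>>c1cc([c:2]2c(c1OC)N(C[C@@H:7]2[CH2:4])C(c1c2c(c([nH]1)C)C(CCCC2)=O)=O)S(N(CC)CC)(=O)=O`.

In the reactant, C2 is a ring carbon with an open valence. It lies between the ring carbon that bears the diethylsulfonamide group and the ring carbon that bears the amide nitrogen; the methoxy group stands on the next ring carbon beyond that nitrogen. The same nitrogen carries the allyl group, whose inner alkene carbon is C7 and whose terminal carbon is C4, and also the carbonyl group that links it to a pyrrole ring. In the product, C2 is bonded to C7, and C4 is a methylene carbon with the open valence. One bond forms, C7-C2, and none of the drawn bonds breaks; C4-C7 turns into a single bond. The change drawn is an attack of an aryl radical on an allyl group that makes a five-membered ring.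

Two questions come next: how far apart are C7 and C2 at the transition state, and how much has C4-C7 stretched there? For the new bond, the calculation gives C7-C2 at 2.33 Å in the transition structure and a C7-C2 distance of 1.53 Å at the path's end. For the alkene bond, the optimised structures have C4-C7 measuring 1.32 Å at the reactant end of the path, a C4-C7 distance of 1.35 Å at the saddle and a C4-C7 distance of 1.49 Å at the path's product end.

The energy remains to be answered. On energies, barriers start from the reactant-side minimum, in gas-phase electronic energy. A neural network potential named OrbMol v2 produced energies and geometries. The step demands a barrier of 2.1 kcal/mol. Its balance is a reaction energy that comes to -32.2 kcal/mol between the minima at either end. The path began from a single starting conformer. The potential imitates ωB97M-V/def2-TZVPD.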